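Let us start with what the forecaster could see: the structures, the bonds that change, the level, the medium and what was asked. It could see no number of the calculation. We put the step on the board as drawn, `C[c:3]1[n:7][n:8][n:6](-c2ccccc2C2CCC2)[n:5]1>>C[C:3]#[N+:5][N-:6]c1ccccc1C1CCC1.[N:7]#[N:8]`. The step drawn here, read from left to right, is a loss of dinitrogen from a 2-substituted tetrazole to a nitrile imine.

Take the left side slowly. The reactant holds a five-membered ring of one carbon and four nitrogens. A methyl group stands on C3, and N6 carries a phenyl ring with a cyclobutyl group in the ortho position. C3-N7 and N6-N8 break, so N7 and N8 leave as dinitrogen. The atoms C3, N5 and N6 remain as the open chain on the right, drawn with a triple bond between C3 and N5, a positive charge on N5 and a negative charge on N6.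

What would somebody make of this with only a whiteboard? The forecaster reasoned that much of the ring's stabilisation would have to be paid for before the strong new triple bonds were complete. The methyl group on C3 was thought to help the developing cationic centre only slightly. The forecaster expected the aryl group on N6 to spread the negative charge and bring the barrier down somewhat. The forecaster judged the height of the barrier from these points. The forecaster argued that the two breaking bonds should stretch unequally. It reasoned that charge separation would develop more easily across C3-N7. C3-N7 should therefore stretch further, and N6-N8 should stretch less. The forecaster pictured the ring bonds substantially broken with the new triple bonds only partly formed. It concluded that the transition state would be central.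

Now we turn to the calculation, and to the ring before anything happens. The optimised structure has C3-N7 measuring 1.36 Å at the reactant end of the path and N6-N8 measuring 1.33 Å. The carbon-nitrogen bond comes next, with C3-N7 measuring 1.77 Å at the transition state. The forecast of 2.05 Å for C3-N7 turned out 0.28 Å too long. The computed structure also has N6-N8 measuring 2.20 Å. The forecast of 1.78 Å for N6-N8 turned out 0.42 Å too short.

How far have these bonds come on the way to the products? Charges are IAO charges and bond orders are Wiberg bond orders in the IAO basis, at B3LYP-D3(BJ)/def2-SVP. The two breaking bonds carry a C3-N7 bond order of 0.54 at the transition state and an N6-N8 bond order of 0.31. Two of the bonds that remain in the fragments show a C3-N5 bond order of 1.90 and an N8-N7 bond order of 2.50. The charges come next, with 0.14 e on N6 at the reactant end of the path beside -0.18 e on N6 at the transition state. One atom of the departing pair has -0.22 e on N7 at the reactant end of the path beside -0.05 e on N7 at the transition state.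

Now we can ask how much of the journey is done. C3-N7 has made 60% of its change in bond order, and N6-N8 has made 76% of its change in bond order. On average the two breaking bonds stand at 68% of their change in bond order. What does the path look like as a whole? The path runs in one stage. And where along it does the saddle point sit? The blind forecast that the transition state would be central does not hold: the saddle point is late.

That leaves the energies, which we have kept for the end. The setting, unless another is named: electronic energy, ωB97M-V/def2-TZVP//B3LYP-D3(BJ)/def2-SVP, the gas phase, with a barrier measured from the minimum at the reactant end of the path. We fix the scale with a reaction energy of 18.5 kcal/mol between the minima at the two ends of the path, in electronic energy at ωB97M-V/def2-TZVP//B3LYP-D3(BJ)/def2-SVP in the gas phase. At B3LYP-D3(BJ)/def2-SVP, in electronic energy, the SMD (solvation model based on density) continuum model of acetonitrile in place of the gas phase raises the barrier, counted from the reactant at its lowest located minimum, by 2.4 kcal/mol. At B3LYP-D3(BJ)/def2-SVP, in electronic energy, the SMD (solvation model based on density) continuum model of toluene in place of the gas phase raises the barrier, counted from the reactant at its lowest located minimum, by 1.6 kcal/mol. And how high is the barrier itself? On the geometries optimised at B3LYP-D3(BJ)/def2-SVP, the saddle point's and those of the minima on both sides, the barrier in electronic energy above the minimum at the reactant end of the path in the gas phase comes to 36.5 kcal/mol at B3LYP-D3(BJ)/def2-SVP, 36.2 kcal/mol at B3LYP/6-31G(d), 43.6 kcal/mol at M06-2X/def2-TZVP, 45.2 kcal/mol at ωB97X-D/def2-TZVP and 45.2 kcal/mol at ωB97M-V/def2-TZVP. The blind forecast of 40.0 kcal/mol for the barrier in electronic energy above the minimum at the reactant end of the path at ωB97M-V/def2-TZVP//B3LYP-D3(BJ)/def2-SVP in the gas phase turned out 5.2 kcal/mol too low.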